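Two bonds have to be made in `FC(F)(F)[C:9]#[N+:6][O-:2].C[C:8](C)=[N:5]C(F)(F)F>>C[C:8]1(C)[O:2][N:6]=[C:9](C(F)(F)F)[N:5]1C(F)(F)F`: C9-N5 and O2-C8. Nothing drawn has to break outright, and no atom leaves either molecule. The step drawn here, read from left to right, is a 1,3-dipolar cycloaddition of a nitrile oxide to an imine. Partner A is `[O-:2][N+:6]#[C:9]C(F)(F)F`, which bears O2, N6 and C9, and partner B is `C[C:8](C)=[N:5]C(F)(F)F`, which bears N5 and C8. C9-N6, drawn triple in partner A, stands double in the product, and N5-C8 drops to a single bond. A trifluoromethyl group stands on C9, another stands on N5, and C8 carries two methyl groups. The new ring holds five atoms: C8, O2, N6, C9 and N5.

The drawing leaves the path open, and each point has to be checked on its own terms. Any talk of how far a bond has travelled needs a measure, and here it is this: the charges are IAO charges and the bond orders are of Wiberg's kind, in the IAO basis, at B3LYP-D3(BJ)/def2-SVP. Does the path pass through a resting point between the two new bonds? Along the path the bonds change in one stage. Which of the two changes first? Along the path C9-N5 changes before O2-C8.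

How long are the new contacts at the saddle point? The optimised structure has C9-N5 at 2.02 Å and O2-C8 at 2.47 Å at the transition state. The ring then closes with C9-N5 at 1.40 Å at the product end of the path and O2-C8 at 1.45 Å. Distances between different pairs of atoms are a poor yardstick of progress, so the bond orders come next. C9-N5 has made 31% of its change in bond order at the transition state, and O2-C8 has made 17% of its change in bond order. The forming pair shows a synchronicity of 0.70 at the transition state. Where, then, does this point lie between the two ends of the path? This is an early transition state, and the two forming bonds have made 24% of their change in bond order on average at the transition state.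

Which partner gives electrons on the way there? In the calculation, partner B has given up 0.13 e of charge at the transition state.

Energies are the remaining question, and their convention comes here: energies are given in electronic energy at ωB97M-V/def2-TZVP//B3LYP-D3(BJ)/def2-SVP in the gas phase, unless something else is named, and a barrier is counted from the separated molecules. What do the frontier orbitals add? Here, the gap from the HOMO of partner B to the LUMO of partner A at B3LYP-D3(BJ)/def2-SVP, 6.7 eV, is smaller than the gap from the HOMO of partner A to the LUMO of partner B at B3LYP-D3(BJ)/def2-SVP, 7.1 eV. What does it cost to bend each partner into shape? The answer is that the electronic distortion energy of partner A at B3LYP-D3(BJ)/def2-SVP in the gas phase, 20.5 kcal/mol, is larger than that of partner B, 2.0 kcal/mol. Set against this cost is an electronic interaction energy of -16.1 kcal/mol between the two distorted partners at the transition state at B3LYP-D3(BJ)/def2-SVP in the gas phase. The 20.5 kcal/mol of electronic energy to distort partner A, the 2.0 kcal/mol of electronic energy to distort partner B and the electronic interaction energy of -16.1 kcal/mol between them add up to the barrier of 6.4 kcal/mol in electronic energy above the separated molecules at B3LYP-D3(BJ)/def2-SVP in the gas phase.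

How high is the climb, then, with the energies of the home convention? The calculation arrives at a barrier in electronic energy above the separated molecules at ωB97M-V/def2-TZVP//B3LYP-D3(BJ)/def2-SVP in the gas phase that comes to 11.1 kcal/mol. And where does the step end? Its end point comes out at a reaction energy of -45.7 kcal/mol in electronic energy between the separate, relaxed molecules of the two sides at ωB97M-V/def2-TZVP//B3LYP-D3(BJ)/def2-SVP in the gas phase.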